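We start from the reactant side as drawn, `C[O:9][C@@H:4](C)[NH:6][OH:7]>>C[O:9][NH:6][C@@H:4](C)[OH:7]`. One stereogenic carbon carries a methyl group, a methoxy group and a hydroxylamine nitrogen, and that nitrogen holds its own hydroxyl group. On the product side the methoxy oxygen and the hydroxyl oxygen have traded partners. Two bonds form, N6-O9 and C4-O7; two bonds break, N6-O7 and C4-O9. The reacting atoms make a ring of four at the transition state.

The IAO charges on the labelled atoms, at B3LYP-D3(BJ)/def2-SVP, in e, each at the reactant end of the path, at the transition state and at the product end: N6 -0.26, -0.20, -0.26; O7 -0.47, -0.60, -0.53; C4 0.21, 0.25, 0.22; O9 -0.39, -0.46, -0.33.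

O7 is the hydroxyl oxygen, bonded to the nitrogen on the left of the arrow and to the stereogenic carbon on the right, and it keeps its hydrogen on both sides. In the calculation, on the way to the transition state O7 has become more negative by 0.13 e: the largest such shift among the labelled atoms. Signs left aside, there is more charge on the labelled atoms at the transition state than at the reactant end of the path or at the product end.

Bond by bond, the Wiberg order (IAO basis, at B3LYP-D3(BJ)/def2-SVP) at the reactant end of the path, the transition state, the product end: N6-O9 0.05, 0.41, 0.96; C4-O7 0.02, 0.38, 0.98; N6-O7 0.98, 0.45, 0.05; C4-O9 0.97, 0.36, 0.02.

C4-O9 is the bond that holds the methoxy group on the stereogenic carbon, and C4-O7 is the bond that puts the hydroxyl group in its place on that same carbon. For these four bonds we read that among the bonds that form or break the one furthest along at the transition state is C4-O9, which breaks, at 64% of its change in bond order; the one least far along is C4-O7, which forms, at 37%.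

O7 sits at the end of two changing bonds, the one to nitrogen and the one to carbon. Added up over the changing bonds that end at one atom, the Wiberg orders at the reactant end of the path, at the transition state and at the product end come to: O7 (C4-O7 and N6-O7): 1.00, 0.83, 1.03, lowest at the transition state.

For this exchange of the two oxygens between C4 and N6, the computed path has an 80.7 kcal/mol barrier in electronic energy above the minimum at the reactant end of the path at ωB97M-V/def2-TZVP//B3LYP-D3(BJ)/def2-SVP in the gas phase.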